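Notes to self on the trifluoromethyl allyl vinyl ether rearrangement. The forecaster could see the drawn structures, the list of bonds that change, the ring shape of the transition state, the level and the medium. It could see nothing from the calculation itself.

The structures. The reactant is `C=COC/C=C/C(F)(F)F`, with labels `FC(F)(F)/[CH:8]=[CH:7]/[CH2:3][O:9][CH:6]=[CH2:5]`, and the product is `FC(F)(F)[C@H:8]([CH2:5][CH:6]=[O:9])[CH:7]=[CH2:3]`. O9 links the allyl part, made of C3, C7 and C8, to the vinyl part, made of C5 and C6. C5-C8 forms and O9-C3 breaks. In the drawn structures C6-O9 rises to a double bond and C3-C7 rises to a double bond. C5-C6 drops to a single bond and C7-C8 drops to a single bond. The reacting atoms make a ring of six atoms, and the shape asked about is the boat. The trifluoromethyl group stands on C8, the carbon that takes the new bond.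

The forecast. The forecaster pictured a single pericyclic motion with no intermediate. It reasoned that an open chain would normally go through a chair, so the boat should cost extra through eclipsing and poorer orbital overlap. The barrier was therefore expected to lie above a usual chair value for this rearrangement. The forecaster thought that the trifluoromethyl group would make C8 a poorer partner for C5, so the forming distance should be stretched beyond the usual. The forecaster held that the developing carbonyl character would weaken the breaking bond, so that bond should already be considerably stretched at the saddle point. To the forecaster, forming and breaking would be roughly balanced, so the transition state was guessed to be central.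

The calculation, geometry to begin with. The saddle point has a single imaginary frequency of 433i cm-1 and shows lengths of 2.39 Å for C5-C8 and 1.95 Å for O9-C3 at the transition state. For reference, the ends of the path have O9-C3 measuring 1.41 Å at the reactant end of the path and C5-C8 measuring 1.55 Å at the product end of the path. A note on definitions: the bond orders are of Wiberg's kind, in the IAO basis and the charges are IAO charges, at B3LYP-D3(BJ)/def2-SVP. On progress, C5-C8 has made 30% of its change in bond order at the transition state, and O9-C3 has made 57% of its change in bond order. By this measure breaking runs ahead of forming, so the two are less balanced than the forecaster guessed. As an overall figure, the two forming and breaking bonds have made 44% of their change in bond order on average. On the course of the path, along the path the bonds change in one stage.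

Now the energies. The convention: what follows is free energy (harmonic, 1 M) at PBE0-D3(BJ)/def2-SVP on geometries from B3LYP-D3(BJ)/def2-SVP in the gas phase wherever nothing else is named, with each barrier counted from the minimum at the reactant end of the path. The climb comes out as a barrier of 34.3 kcal/mol in free energy (harmonic, 1 M) above the minimum at the reactant end of the path at PBE0-D3(BJ)/def2-SVP//B3LYP-D3(BJ)/def2-SVP in the gas phase. The calculation also gives a reaction energy of -17.9 kcal/mol in free energy (harmonic, 1 M) between the minima at the two ends of the path at PBE0-D3(BJ)/def2-SVP//B3LYP-D3(BJ)/def2-SVP in the gas phase. For my own sense of the spread among functionals, the same saddle point gives a barrier in free energy (harmonic, 1 M) above the minimum at the reactant end of the path in the gas phase of 31.1 kcal/mol at B3LYP-D3(BJ)/def2-SVP, 39.5 kcal/mol at M06-2X/def2-SVP, 38.5 kcal/mol at ωB97M-V/def2-SVP, 37.8 kcal/mol at ωB97X-D/def2-TZVP and 34.3 kcal/mol at PBE0-D3(BJ)/def2-SVP.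

Verdicts, guess by guess. On the height: the blind forecast of 33.0 kcal/mol for the barrier in free energy (harmonic, 1 M) above the minimum at the reactant end of the path at PBE0-D3(BJ)/def2-SVP//B3LYP-D3(BJ)/def2-SVP in the gas phase came out 1.3 kcal/mol too low, which counts as a hit. On the forming bond: the blind forecast of 2.30 Å for C5-C8 at the transition state came out 0.09 Å too short, which counts as a hit. On the breaking bond: the forecast of 1.95 Å for O9-C3 came out exactly right, which counts as a hit. On the look of the saddle point: the blind forecast that the transition state would be central holds: the saddle point is central.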